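The acetyl(methyl)amino member is drawn as `C=C/[CH:6]=[CH:9]\[CH:3]=[CH:4]/[CH2:5]N(C)C(C)=O>>C=C[CH2:6]/[CH:9]=[CH:3]\[CH:4]=[CH:5]\N(C)C(C)=O`, and the 4-fluorophenyl member as `C=C/[CH:6]=[CH:9]\[CH:3]=[CH:4]/[CH2:5]c1ccc(F)cc1>>C=C[CH2:6]/[CH:9]=[CH:3]\[CH:4]=[CH:5]\c1ccc(F)cc1`. The pair shown is made of two reactions of a single class: from left to right as drawn, a [1,5]-sigmatropic hydrogen shift each time.

A single change separates the two structures: the group on C5 is an acetyl(methyl)amino group in the acetyl(methyl)amino member and a 4-fluorophenyl group in the 4-fluorophenyl member. The left-hand side of each reaction is one open-chain triene, with a vinyl group on C6 and with C5 as a saturated carbon at the far end of the triene, carrying H5 and the group. The right-hand side is one open-chain molecule as well, in which a saturated C6 carrying H5 links that vinyl group to a diene that ends at C5. For both members, the bond H5-C6 forms and the bond H5-C5 is lost. C5-C4 and C3-C9 each rise to a double bond, while C4-C3 and C9-C6 each drop to a single bond. On the left-hand side the group therefore sits on an atom whose bonds change, beside H5. On the right-hand side it stands on that same atom, C5, now a carbon of the double bond to C4. C6 lies four bonds from C5 along the chain.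

Reactants and products keep the structures optimised at B3LYP-D3(BJ)/def2-SVP, at whichever level their energy is computed; what is compared throughout is the electronic reaction energy in the gas phase; one definition serves both members: right-hand side less left-hand side, taken between the reactant and the product, each at its lowest located minimum; lower means further towards the negative; at 1.0 kcal/mol or less apart, two reaction energies are too close to call. The acetyl(methyl)amino member has a reaction energy of -1.7 kcal/mol at B3LYP/def2-SVP, the 4-fluorophenyl member one of 0.0 kcal/mol; the acetyl(methyl)amino member's reaction energy is the lower of the two, by 1.7 kcal/mol. The acetyl(methyl)amino member's reaction energy at B3LYP-D3(BJ)/def2-SVP amounts to -1.2 kcal/mol, the 4-fluorophenyl member's to 0.8 kcal/mol; the two differ by 2.0 kcal/mol, with the acetyl(methyl)amino member the lower. On paper, the 4-fluorophenyl member's reaction forwards and the acetyl(methyl)amino member's backwards add up to an exchange, whose energy is the 4-fluorophenyl member's reaction energy less the acetyl(methyl)amino member's. As the level changes, the acetyl(methyl)amino member's reaction energy shifts by +0.5 kcal/mol, the 4-fluorophenyl member's by +0.8 kcal/mol; that takes the difference from +1.7 kcal/mol to +2.0 kcal/mol: a change of 0.3 kcal/mol. From 105 reactions of this class 146 pairs were formed and counted: signs aside, the median is 0.6 kcal/mol for a reaction energy's shift and 0.4 kcal/mol for a difference's change, and 0.8 kcal/mol bounds the change in eight pairs out of ten; ranking is possible at B3LYP/def2-SVP for 77 pairs: at B3LYP-D3(BJ)/def2-SVP the ranking comes out the same in 68, opposite in none, too close to call in 9; this pair was itself counted. In the case of one more pair from this class, the difference at B3LYP/def2-SVP is kept as the estimate at B3LYP-D3(BJ)/def2-SVP, with 0.8 kcal/mol either way covering eight cases out of ten; the ranking is kept in 68 of 77 ranked pairs; one reaction energy alone shifts by 0.6 kcal/mol in the median, more than the 0.4 kcal/mol of a difference but short of double; the counts compare one setting with the other and give no verdict on either level. Held against that rule, this pair's difference changes by 0.3 kcal/mol, within the rule's 0.8 kcal/mol; the acetyl(methyl)amino member stays the lower member, at B3LYP/def2-SVP and at B3LYP-D3(BJ)/def2-SVP.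

How often such an estimate holds was counted on some computed cases of the class; for further cases it may hold less often.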